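How high is the barrier for this step? An exam answer begins with the drawing. `[O-][n+]1onc2ccc(/C=C/[S@@+]([O-])c3cc[c:4]([Br:2])cc3)cc21.[Cu:1]<-1([N:3]2CCCC2=O)<-[n]2c(-c3[n]1cccc3)cccc2>>[Cu:1]<-1([N:3]2CCCC2=O)(<-[n]2ccccc2-c2[n]1cccc2)([Br:2])[c:4]1ccc([S@@+](/C=C/c2ccc3c([n+](on3)[O-])c2)[O-])cc1`

The source of the energies and structures is a neural network potential named OrbMol v2.

The left side holds two partners. In the organic partner, a benzene ring carries Br2 on C4, and the ring carbon para to C4 carries a sulfinyl group. From that sulfur, an alkene leads to a benzofuroxan unit. In the starting complex Cu1 bears bipyridine and a deprotonated pyrrolidinone. The pyrrolidinone reaches Cu1 through its ring nitrogen N3, which sits next to the carbonyl carbon. Both pyridine nitrogens of the bipyridine bond to Cu1 as well, and the two pyridine rings join through a single bond between ring carbons.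

What kind of step is this? What happens here is an oxidative addition of an aryl halide to a neutral copper complex. Which atoms change partners? In the drawing Cu1-C4 and Cu1-Br2 form, and C4-Br2 breaks.

The drawing leaves some questions open. Do the partners begin as separate molecules? The two molecules form one complex at the start. Does the aryl group already sit on the metal? The aryl halide is not yet bound to Cu1 at the start, and its approach is part of the climb. Which spin state applies? All three points were computed with paired spins, as a singlet.

How do the distances run across the step? C4-Br2 passes from 1.90 Å through 2.27 Å at the transition state to 2.85 Å. Cu1-C4 passes from 2.03 Å at the saddle to 1.90 Å in the second minimum. Cu1-Br2 moves from 2.34 Å at the transition state to 2.29 Å in the second minimum. What happens to the angles and the lactam link at the metal? At the saddle point the angle C4-Cu1-Br2 is 62°, in the second minimum 85°. The angle N3-Cu1-C4 is 100° at the transition state and 89° in the second minimum. Cu1-N3 is 1.98 Å in the transition structure and 1.91 Å in the second minimum.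

Now the energies. OrbMol v2 aims to copy ωB97M-V/def2-TZVPD, and a small network taught at that level on like steps corrected the electronic energies. Zero-point energy is left out of the electronic energies. The measure is gas-phase electronic energy, from the starting minimum. The answer to the opening question is a saddle point 22.3 kcal/mol above the start. Only one starting conformer and arrangement of the partners was followed. The end lies 19.0 kcal/mol above the start. The second minimum sits behind 3.3 kcal/mol for the reverse step. One nitrogen of the chelating ligand is held only loosely by copper once this step has ended.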